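Which bonds have to be made and broken, and between which labelled atoms, in `[CH2:1]=[CH:4][CH:2]=[CH2:9].COC(=O)[C:5](SC)=[CH2:3]>>COC(=O)[C@@:5]1(SC)[CH2:9][CH:2]=[CH:4][CH2:1][CH2:3]1`?

As drawn, from left to right, this step is a Diels-Alder reaction.

Two bonds form, C1-C3 and C9-C5, and each joins a carbon of one molecule to a carbon of the other. No pair of atoms bonded on the left is parted on the right. C1-C4 drops to a single bond, C2-C9 drops to a single bond, and C3-C5 drops to a single bond, while C4-C2 rises to a double bond.

Now the molecules. The diene `[CH2:1]=[CH:4][CH:2]=[CH2:9]` is a chain of four carbons, running C1, C4, C2, C9, with double bonds at C1-C4 and C2-C9 joined through the single bond C4-C2. C1 and C9 are its methylene ends, and they carry nothing but hydrogen. The dienophile `[CH2:3]=[C:5](SC)C(=O)OC` has one carbon-carbon double bond, C3-C5. C3 is a methylene end. C5 has no hydrogen: it carries a methyl ester group, bonded through the carbonyl carbon, and a methylthio group, bonded through sulfur. On the right stands one molecule, `COC(=O)[C@@:5]1(SC)[CH2:9][CH:2]=[CH:4][CH2:1][CH2:3]1`, a cyclohexene whose ring runs C5, C9, C2, C4, C1, C3 and back to C5. In it C5 is bonded to C3, C9, the ester carbon and the sulfur, and its configuration is drawn as one definite form.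

Reaction energies are differences between the separate, relaxed molecules of the two sides; both levels are run on one set of geometries, from B3LYP-D3(BJ)/def2-SVP; the comparison is of electronic energies in the gas phase. The reaction energy of this step is -46.2 kcal/mol at M06-2X/def2-TZVP, -48.3 kcal/mol at ωB97M-V/def2-TZVP, a shift of -2.1 kcal/mol. Within the class, over 4,069 counted steps, the median shift is -2.7 kcal/mol and eight of ten fall between -4.1 kcal/mol and -1.8 kcal/mol; this step, one of those counted, lies inside that span. Given a further step of the class, the estimate of the reaction energy at ωB97M-V/def2-TZVP is the value at M06-2X/def2-TZVP less 2.7 kcal/mol; 1.4 kcal/mol is the margin, as far as that span reaches from the median; such a margin covers the move from one level to the other and says nothing of the error left at the second. Worked on this step, -46.2 kcal/mol less 2.7 kcal/mol makes -48.9 kcal/mol; the calculation at ωB97M-V/def2-TZVP has -48.3 kcal/mol, 0.6 kcal/mol away, inside the margin.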